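`CC(=O)[N-:3][N+:6](C)=[CH2:7].c1csc([C:9]#[CH:8])c1`

Let us take this cycloaddition slowly, bond by bond. The bonds to be made are C7-C8 and N3-C9, and both are new bonds between two separate molecules. No bond is lost outright as the structures are drawn.

Look at the partners. The one is `CC(=O)[N-:3][N+:6](C)=[CH2:7]`. Its N3 bears a formal negative charge and an acetyl group. Its N6 bears a formal positive charge and a methyl group, and it is drawn with a double bond to the methylene carbon C7. The other partner is `c1csc([C:9]#[CH:8])c1`, an alkyne whose C8 carries a hydrogen and whose C9 carries the thiophene ring. The product is `CC(=O)[N:3]1[N:6](C)[CH2:7][CH:8]=[C:9]1c1cccs1`. What has happened to the old multiple bonds in that drawing? C7-N6 drops to a single bond. The alkyne bond C8-C9 is drawn double in the product. The atoms N3, N6, C7, C8 and C9 now stand in one five-membered ring, with the thiophene still attached to C9 and the acetyl group still attached to N3.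

You have three things to ask of this reaction. Do the two new bonds close at once, or one after the other? Where along the path does the transition state lie? And how high is the barrier?

Two conventions come before any number. You need to know what a bond order means here: bond orders are Wiberg bond orders in the IAO basis. You also need to know what the energies refer to: what follows is electronic energy at B3LYP-D3(BJ)/def2-SVP in the gas phase wherever nothing else is named, with each barrier counted from the complex of the two partners.

Now walk along the path from the reactant end. Keep your eyes on two distances, from the methylene carbon to the hydrogen-bearing alkyne carbon, and from the charged nitrogen to the thiophene-bearing carbon. In the calculation, at 1% of the stretch of the path in which the bonds change the electronic energy at B3LYP-D3(BJ)/def2-SVP in the gas phase is 4.5 kcal/mol above the complex of the two partners, with C7-C8 at 2.61 Å (bond order 0.07), N3-C9 at 2.78 Å (0.04).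

Where is the top of the hill? On the computed path, the transition state comes at 23% of the stretch of the path in which the bonds change. How high is it? The saddle point stands for a barrier in electronic energy above the complex of the two partners at B3LYP-D3(BJ)/def2-SVP in the gas phase that comes to 8.4 kcal/mol. A single-point energy on the same geometry gives a barrier in electronic energy above the complex of the two partners at ωB97M-V/def2-TZVP//B3LYP-D3(BJ)/def2-SVP in the gas phase that comes to 13.1 kcal/mol.

Go on past the saddle point, toward the product end. Look again at the same two pairs of atoms and compare their lengths and bond orders for yourself. What do you find there? The optimised path shows that at 74% of the stretch of the path in which the bonds change the electronic energy at B3LYP-D3(BJ)/def2-SVP in the gas phase is 17.9 kcal/mol below the complex of the two partners, with C7-C8 at 1.55 Å (bond order 0.95), N3-C9 at 2.00 Å (0.58).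

One question is still open, the one about the sequence of the two ring-closing bonds. You have the two points of the path in front of you, each with both distances and both bond orders. Can the calculation settle it along the whole stretch? It can: along the path C7-C8 changes before N3-C9.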